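`[CH3:3][OH:6].C[C:5](CC(F)(F)F)=[O:9]`

The alcohol's carbon C3 bears a hydroxyl group and three hydrogens, and the ketone's carbonyl carbon C5 bears a methyl group and a methylene group that carries a trifluoromethyl group: `[CH3:3][OH:6].C[C:5](CC(F)(F)F)=[O:9]>>[CH2:3]=[O:6].C[C@@H:5](CC(F)(F)F)[OH:9]`.

As drawn, from left to right, this step is an uncatalysed transfer of two hydrogens from an alcohol to a carbonyl group.

Which molecule is which? The alcohol is methanol, `[CH3:3][OH:6]`, with one carbon, C3, joined to O6. The ketone is `C[C:5](=[O:9])CC(F)(F)F`, with C5 doubly bonded to O9. All of the species as drawn are neutral, and none carries a formal charge.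

Which hydrogens change partners? H6 is the hydroxyl hydrogen on O6, and H3 is one of the three hydrogens on C3. The other two hydrogens on C3 stay there. O6-H6 breaks and H3-C3 breaks. H3-C5 forms and H6-O9 forms. The hydrogen taken from carbon ends on carbon, and the hydrogen taken from oxygen ends on oxygen.

What becomes of the two carbon-oxygen bonds? C3-O6 rises to a double bond. C5-O9 drops to a single bond. Neither of them breaks, so each carbon keeps its oxygen.

What is new in the products? They are formaldehyde, `C=O`, and a secondary alcohol, `C[C@H:5]([OH:9])CC(F)(F)F`. C5 now bears four different groups, which makes it a stereocentre, and it is drawn in one configuration. The methyl group and the fluorinated chain on C5 take part in none of the bond changes.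

Electronic energies in the gas phase, barriers from the separated molecules; both levels on geometries from B3LYP-D3(BJ)/def2-SVP. From B3LYP-D3(BJ)/def2-SVP to B3LYP-D3(BJ)/def2-TZVP this step's barrier goes from 22.6 kcal/mol to 28.3 kcal/mol: by +5.7 kcal/mol. In its class, 92 steps computed alike, the same change comes to +5.5 kcal/mol in the median and to between +4.6 kcal/mol and +6.2 kcal/mol in eight of ten: this step lies inside that span. In eight of ten or more of these steps the class's median, added to the barrier at B3LYP-D3(BJ)/def2-SVP, gave the barrier at B3LYP-D3(BJ)/def2-TZVP to within 0.9 kcal/mol: on a next step of the class computed alike allow for that much. For this step too the sum came within the allowance: 28.1 kcal/mol, 0.2 kcal/mol from its barrier at B3LYP-D3(BJ)/def2-TZVP; with nothing added the two barriers lie 5.7 kcal/mol apart; this step is one of the 92 steps counted.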